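How far along its path does the saddle point of this step lie, and where does that place the step among the others of its class? At the reactant end of the path, before any bond has started to change, the molecule is one open chain, `C=C/C(=C/CCC/C=C/C)C(F)(F)F`, and the step as drawn is `C/[CH:9]=[CH:1]/CCC/[CH:8]=[C:7](\C(F)(F)F)[CH:6]=[CH2:3]>>C[C@@H:9]1[CH2:3][CH:6]=[C:7](C(F)(F)F)[C@H:8]2CCC[C@H:1]21`. The step drawn here, read from left to right, is an intramolecular Diels-Alder reaction.

Read along the chain of the reactant, the atoms fall into three parts. C3 is an unsubstituted methylene end, doubly bonded to C6, which carries one hydrogen. C6 is singly bonded to C7, and C7 is doubly bonded to C8: these four carbons, C3, C6, C7 and C8, make up the diene. C7 is an inner carbon of the diene; it bears the trifluoromethyl group and no hydrogen. C8 carries one hydrogen and the start of a chain of three methylene groups. That chain ends at C1, which is doubly bonded to C9, and this pair of carbons is the dienophile. C9 bears a methyl group and one hydrogen; C1 bears one hydrogen and the chain. Diene and dienophile belong to one molecule, linked through the three methylene groups between C8 and C1.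

Two bonds form in this step. C3-C9 forms, joining the methylene end of the diene to the methyl-bearing carbon of the dienophile. C8-C1 forms, joining the other end of the diene to the dienophile carbon that holds the chain. No bond breaks. Four bonds change their order: C3-C6 drops to a single bond, C7-C8 drops to a single bond, C9-C1 drops to a single bond, and C6-C7 rises to a double bond.

The product, `C[C@@H:9]1[CH2:3][CH:6]=[C:7](C(F)(F)F)[C@H:8]2CCC[C@@H:1]12`, is bicyclic: a six-membered ring fused to a five-membered ring. The new bond C8-C1 is shared by the two rings. In the product, C3 is a methylene group between C9 and C6, the trifluoromethyl group stays on C7, at one end of the double bond C6-C7, and the methyl group stays on C9. C1 is bonded to C9, C8 and the chain, and C9, C8 and C1 are drawn as stereocentres.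

How far a bond has come means the share that it has made of its change in Wiberg bond order between the path's two ends; energies are electronic, at B3LYP-D3(BJ)/def2-SVP, in the gas phase, counted from the minimum at the reactant end of the path. 21.4 kcal/mol up to the saddle point, -33.5 kcal/mol from end to end of the path. At the saddle point C3-C9 measures 2.26 Å (bond order 0.35) and C8-C1 measures 2.29 Å (bond order 0.33). There the two forming bonds have come 34% of their way on the mean; in its class, 166 steps computed alike, the median is 35% and eight of ten lie between 33% and 38%: this step lies at the lower edge of that span, within a point of its end. Halved at the median of their reaction energies, -36.3 kcal/mol, these steps show a median of 34% at the saddle points of the more downhill half and of 37% in the other half: in this class the bonds have come less far at the saddle points of the more downhill steps; this step is of the less downhill half. Beside two other classes computed alike, from the most downhill on, each with its median reaction energy and the median of how far the bonds have come at its saddle points: this step's class, 166 steps: -36.3 kcal/mol, 35%; a transfer of two hydrogens from formic acid to a carbonyl group, drawn as one step, 66 steps: -17.7 kcal/mol, 42%; a [2+2] cycloreversion of a cyclobutanone to a ketene and an alkene, 32 steps: +22.7 kcal/mol, 52%. In this step's class the bonds have come within 3 points of the class's median in eight of ten or more of the steps: so much to allow for on a next step of the class; less far the more downhill that next step is.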